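Notes to self on the fragmentation of `CCOCCOC`, labelled `CCO[CH2:5][CH2:9][O:3]C`.

Reading the drawing: C5 is a methylene carbon with the ethoxy oxygen on one side and C9 on the other. C9 is the neighbouring carbon; it holds H9 and the methoxy oxygen O3. Both reacting carbons carry an ether oxygen, and they are joined to each other directly.

What has to happen, from `CCO[CH2:5][CH2:9][O:3]C>>C[O+:3]=[CH-:9].CCO[CH3:5]`: C5-C9 breaks, which splits the chain into two fragments. C9-H9 breaks and C5-H9 forms, meaning H9 moves across to the neighbouring carbon. C5 ends up as the methyl end of `CCO[CH3:5]`. C9 is left with one hydrogen and O3 only, drawn as `[CH-:9]=[O+:3]C` with a formal negative charge on C9 and a formal positive charge on O3; C9-O3 gains double-bond character in that drawing. At the saddle point C5, C9 and H9 make a ring of three reacting atoms, and C9-O3 lies outside that ring.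

The saddle point and the minima on either side of it were optimised at B3LYP-D3(BJ)/def2-SVP. Any other level here is a single point on those structures.

Questions I want answered. How high is the barrier at the level of the geometries? What do the other levels give for the same saddle point? What does the dispersion term do to the number? How big is the shift on going to the other level with its own basis set?

Convention for the energies: barriers are counted from the minimum at the reactant end of the path; unless something else is named they are given in electronic energy, in the gas phase, at B3LYP-D3(BJ)/def2-SVP.

Barriers, dispersion-corrected level, then the same without the correction, then the remaining one: keeping the structures of the saddle point and of the minima on both sides as B3LYP-D3(BJ)/def2-SVP gave them, the barrier in electronic energy above the minimum at the reactant end of the path in the gas phase is 80.3 kcal/mol at B3LYP-D3(BJ)/def2-SVP, 80.5 kcal/mol at B3LYP/def2-SVP and 87.0 kcal/mol at M06-2X/def2-TZVP.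

Reaction energies, same order of levels. The fragmentation comes out with a reaction energy in electronic energy between the minima at the two ends of the path at B3LYP-D3(BJ)/def2-SVP in the gas phase that comes to 67.3 kcal/mol. Without the correction term the calculation has a reaction energy in electronic energy between the minima at the two ends of the path at B3LYP/def2-SVP//B3LYP-D3(BJ)/def2-SVP in the gas phase that comes to 66.6 kcal/mol. The remaining level yields a reaction energy in electronic energy between the minima at the two ends of the path at M06-2X/def2-TZVP//B3LYP-D3(BJ)/def2-SVP in the gas phase that comes to 66.0 kcal/mol.

Now the shifts against the level of the geometries. For the correction term, at B3LYP-D3(BJ)/def2-SVP, in electronic energy, the D3(BJ) dispersion term moves the barrier, counted from the minimum at the reactant end of the path, by 0.1 kcal/mol, which counts as about the same. For the change of level, going from B3LYP-D3(BJ)/def2-SVP to M06-2X/def2-TZVP//B3LYP-D3(BJ)/def2-SVP, in electronic energy in the gas phase, raises the barrier, counted from the minimum at the reactant end of the path, by 6.6 kcal/mol.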